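Reading `CC/[C:1]([CH:9]=[CH2:6])=[CH:4]/[CH:7]=[C:5]=O>>CC[C:1]1=[CH:9][CH2:6][C:5](=O)[CH:7]=[CH:4]1`: C5-C6 has to be made, and no bond has to be broken outright. The step drawn here, read from left to right, is a six-electron ring closure of a dienylketene to a cyclohexa-2,4-dienone. On the left stands an open chain. C5 is the ketene carbon, double-bonded to oxygen and to C7; C7 is joined to C4, C4 is double-bonded to C1, and C1 carries an ethyl group and a vinyl group made of C9 and C6, with C6 as its methylene end. On the right stands a six-membered ring with a ketone at C5 and the ethyl group on C1. The new bond C5-C6 joins the ketene carbon to the methylene end, and C6 becomes a ring methylene. C5-C7 drops to a single bond, C7-C4 rises to a double bond, C4-C1 drops to a single bond, C1-C9 rises to a double bond and C9-C6 drops to a single bond. Reaction energies are differences between the reactant and the product, each at its lowest located minimum; electronic energies in the gas phase are used throughout; only the level of the energy changes: the geometries are those of B3LYP-D3(BJ)/def2-SVP. From M06-2X/def2-TZVP to ωB97M-V/def2-TZVP this step's reaction energy goes from -24.9 kcal/mol to -27.4 kcal/mol; that is a shift of -2.5 kcal/mol. Within the class, over 127 counted steps, the same change of level shifts the reaction energy by -2.3 kcal/mol in the median, by -3.1 kcal/mol to -1.8 kcal/mol in eight of ten; this step is among those counted and lies inside that span. For a further step of this class, the class's rule gives its reaction energy at ωB97M-V/def2-TZVP as the one at M06-2X/def2-TZVP less 2.3 kcal/mol, usually to within 0.8 kcal/mol, that span's farthest reach from its median; what the margin covers is the shift's spread among the counted steps, not the error of either level. This step by the rule: -24.9 kcal/mol less 2.3 kcal/mol comes to -27.2 kcal/mol, against -27.4 kcal/mol at ωB97M-V/def2-TZVP; the difference, 0.2 kcal/mol, is inside the margin.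

How often such an estimate holds was counted on some computed cases of the class; for further cases it may hold less often.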